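`[CH:2]#[N+:8][S-:1].c1ccc([C:9](c2ncco2)=[O:4])cc1`

The carbonyl carbon C9 of one partner carries two rings: a phenyl group and an oxazole ring, which is attached through its carbon between the ring oxygen and the ring nitrogen. C9 bears no hydrogen, and its double bond goes to O4, the second reacting atom of this partner. The other partner is a chain of three atoms, C2, N8 and S1: C2 carries one hydrogen and a triple bond to N8, N8 carries a formal positive charge, and S1, at the other end of the chain, carries a formal negative charge. The reaction as drawn is `[CH:2]#[N+:8][S-:1].c1ccc([C:9](c2ncco2)=[O:4])cc1>>c1ccc([C@@:9]2(c3ncco3)[CH:2]=[N:8][S:1][O:4]2)cc1`. The step drawn here, read from left to right, is a 1,3-dipolar cycloaddition of a nitrile sulfide to a carbonyl group. This way round is computed here as a rival to the other one; whether partners of these two kinds take it in an experiment is not said here. Read from the drawing, two bonds form, C2-C9 and S1-O4, and the two ends of the chain thereby meet the two atoms of the carbonyl group. C2-N8 is drawn as a triple bond on the left and as a double bond on the right, and C9-O4 drops to a single bond. The drawn product holds a five-membered ring of two carbons, a nitrogen, a sulfur and an oxygen, and it carries no formal charge. In it C9 has four different neighbours, the phenyl group, the oxazole ring, C2 and O4, and the drawing fixes one configuration there. The drawing leaves open how high the path climbs and where on it the transition state lies.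

Throughout, unless something else is named, an energy here is an electronic energy at B3LYP-D3(BJ)/def2-SVP in the gas phase, and a barrier is counted from the complex of the two partners. As for the bonds, bond orders are Wiberg bond orders in the IAO basis. The atoms to look at are C2 and C9, then S1 and O4: at 2% of the stretch of the path in which the bonds change the electronic energy at B3LYP-D3(BJ)/def2-SVP in the gas phase is 11.1 kcal/mol above the complex of the two partners, with C2-C9 at 2.62 Å (bond order 0.05), S1-O4 at 2.76 Å (0.05). Where does the transition state lie? The transition state comes at 50% of the stretch of the path in which the bonds change. What lengths do C2-C9 and S1-O4 have there? At 50% of the stretch of the path in which the bonds change the electronic energy at B3LYP-D3(BJ)/def2-SVP in the gas phase is 24.2 kcal/mol above the complex of the two partners, with C2-C9 at 1.93 Å (bond order 0.46), S1-O4 at 2.40 Å (0.30). How high is the barrier? The calculation gives a barrier in electronic energy above the complex of the two partners at B3LYP-D3(BJ)/def2-SVP in the gas phase that comes to 24.2 kcal/mol. Beside it stands a barrier in electronic energy above the complex of the two partners at ωB97M-V/def2-TZVP//B3LYP-D3(BJ)/def2-SVP in the gas phase that comes to 24.9 kcal/mol. How far have the bond changes come at the transition state? Judged by how far the bond changes have come at the transition state, 43% on average (under 40% early, over 60% late), the transition state is central; the per cent of the stretch says where it lies on the way, which is another measure. The path has a single stage. Once more the atoms to read are C2, C9, S1 and O4: at 99% of the stretch of the path in which the bonds change the electronic energy at B3LYP-D3(BJ)/def2-SVP in the gas phase is 6.8 kcal/mol above the complex of the two partners, with C2-C9 at 1.55 Å (bond order 0.91), S1-O4 at 1.89 Å (0.76). The point at 99% of that stretch is not the path's end: its energy stands 6.9 kcal/mol above the minimum at the product end of the path. The step has a reaction energy of -0.1 kcal/mol in electronic energy between the minima at the two ends of the path at B3LYP-D3(BJ)/def2-SVP in the gas phase. B3LYP-D3(BJ)/def2-SVP puts this step's reaction energy too high: on the same geometries ωB97M-V/def2-TZVP gives -14.9 kcal/mol.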